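In `CC(=O)[N-:4]/[N+:5](C)=[N:1]/C.COC(=O)O[CH:3]=[CH2:8]>>COC(=O)O[C@@H:3]1[N:4](C(C)=O)[N:5](C)[N:1](C)[CH2:8]1` the left side shows an acetyl group on N4, which bears the formal negative charge, a methyl group on N5, which bears the formal positive charge, and a methyl group on N1. On the alkene, a methoxycarbonyloxy group sits on C3, and C8 is a methylene end. The bonds N1-C8 and N4-C3 form in this step, and a ring closes through C3, N4, N5, N1 and C8. As drawn, from left to right, this step is a 1,3-dipolar cycloaddition of an azimine to an alkene. The optimised transition state has the exo shape.

How high is the barrier of this step, and can one number answer that? Barriers are counted from the separated molecules; unless something else is named they are given in electronic energy, in the gas phase, at ωB97M-V/def2-TZVP//B3LYP-D3(BJ)/def2-SVP. The calculation finds a barrier of 13.3 kcal/mol in electronic energy above the separated molecules at ωB97M-V/def2-TZVP//B3LYP-D3(BJ)/def2-SVP in the gas phase.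

What becomes of that number when the kind of energy changes? With zero-point energy included, the step shows a barrier of 15.0 kcal/mol in electronic energy with zero-point energy above the separated molecules at ωB97M-V/def2-TZVP//B3LYP-D3(BJ)/def2-SVP in the gas phase. The enthalpy of activation is the enthalpy of the transition state minus that of the reactants. For this kind of energy, the step has a barrier of 14.1 kcal/mol in enthalpy above the separated molecules at ωB97M-V/def2-TZVP//B3LYP-D3(BJ)/def2-SVP in the gas phase. Free energy comes next, and here the step carries a barrier of 29.6 kcal/mol in free energy (harmonic, 1 atm) above the separated molecules at ωB97M-V/def2-TZVP//B3LYP-D3(BJ)/def2-SVP in the gas phase.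

What do the treatment of low modes and the standard state do to the free energy? The treatment of low modes leads to a barrier of 29.8 kcal/mol in free energy (low modes after Grimme, 1 atm) above the separated molecules at ωB97M-V/def2-TZVP//B3LYP-D3(BJ)/def2-SVP in the gas phase. The other standard state leads to a barrier of 27.7 kcal/mol in free energy (harmonic, 1 M) above the separated molecules at ωB97M-V/def2-TZVP//B3LYP-D3(BJ)/def2-SVP in the gas phase. With both choices in one number, the step has a barrier of 27.9 kcal/mol in free energy (low modes after Grimme, 1 M) above the separated molecules at ωB97M-V/def2-TZVP//B3LYP-D3(BJ)/def2-SVP in the gas phase.

From where is the barrier counted? Two partners offer two starting points: the separated molecules and the complex that they form. From the second of these, the step has a barrier of 23.2 kcal/mol in electronic energy above the complex of the two partners at ωB97M-V/def2-TZVP//B3LYP-D3(BJ)/def2-SVP in the gas phase. Its free-energy counterpart is a barrier of 26.6 kcal/mol in free energy (harmonic, 1 atm) above the complex of the two partners at ωB97M-V/def2-TZVP//B3LYP-D3(BJ)/def2-SVP in the gas phase.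

How far apart do the two starting points lie in the calculation that supplied the geometries? Counted from the complex of the two partners the barrier in electronic energy at B3LYP-D3(BJ)/def2-SVP in the gas phase is 13.5 kcal/mol higher than counted from the separated molecules. The depth of the complex is no sharp number here: in a double-zeta basis close partners borrow each other's basis functions, and that lowers both the complex and the transition state by a few kcal/mol against the separated molecules.

Where does the step lead? The step has a -32.6 kcal/mol reaction energy in electronic energy between the minima at the two ends of the path at ωB97M-V/def2-TZVP//B3LYP-D3(BJ)/def2-SVP in the gas phase. The path shows a -26.9 kcal/mol reaction energy in electronic energy between the minima at the two ends of the path at B3LYP-D3(BJ)/def2-SVP in the gas phase.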